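In this pair, a single group on one reacting atom is varied. The 3-fluorophenyl member is drawn as `C[C:6](=[CH2:7])[N-:1][N+:4]#[C:9]c1cccc(F)c1>>C[C:6]1=[N:1][N:4]=[C:9](c2cccc(F)c2)[CH2:7]1`, and the 2-furyl member starts from `[CH2:7]=[C:6](C)[N-:1][N+:4]#[C:9]c1ccco1`. In both reactants a methyl group sits on C6, C7 is the methylene end of the carbon-carbon double bond, N1 bears the negative formal charge and N4 the positive one. The varied group is bonded directly to C9, an atom that gains a bond. In the 3-fluorophenyl member this group is a phenyl ring with fluorine at the meta position. In the 2-furyl member it is a furan ring attached through the carbon next to its oxygen.

The drawn change is the same in both members. C9-C7 forms in this step. In the same step, as drawn, N1-C6 rises to a double bond, C6-C7 drops to a single bond, and C9-N4 goes from a triple to a double bond. The product as drawn holds a five-membered ring.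

Three questions are open when the group on C9 is exchanged. How high is the barrier for each member? How far apart do C9 and C7 stand at each transition state? Where does each step end?

The level here is ωB97M-V/def2-TZVP//B3LYP-D3(BJ)/def2-SVP in the gas phase and the kind of energy electronic energy, save where another is named; a barrier is measured from the reactant at its lowest located minimum. For the barrier, from the 3-fluorophenyl member to the 2-furyl member the barrier in electronic energy above the reactant at its lowest located minimum at ωB97M-V/def2-TZVP//B3LYP-D3(BJ)/def2-SVP in the gas phase goes down by 1.1 kcal/mol, from 13.5 kcal/mol to 12.4 kcal/mol.

The transition states come next. The bond orders are of Wiberg's kind, in the IAO basis, at B3LYP-D3(BJ)/def2-SVP, and in this description the transition state is early in both members. The varied group stands on C9. The bond to examine is therefore the new bond at that atom, C9-C7. In the optimised structures, C9-C7 at the transition state of the 3-fluorophenyl member, 2.41 Å, and that bond at the transition state of the 2-furyl member, 2.39 Å, are about the same.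

What, then, of the end of the step? For the two cyclic products, the reaction energy in electronic energy between the reactant and the product, each at its lowest located minimum at ωB97M-V/def2-TZVP//B3LYP-D3(BJ)/def2-SVP in the gas phase for the 3-fluorophenyl member, -52.2 kcal/mol, and that for the 2-furyl member, -52.5 kcal/mol, are about the same.

For the geometry calculation itself, the barrier in electronic energy above the reactant at its lowest located minimum at B3LYP-D3(BJ)/def2-SVP in the gas phase for the 3-fluorophenyl member, 17.2 kcal/mol, is higher than that for the 2-furyl member, 16.0 kcal/mol.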